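In `C[S@:6](=O)[O:8][CH2:2][C:5](c1ccccc1F)=[CH2:1]>>C[S@@:6](=O)([CH2:1][C:5](c1ccccc1F)=[CH2:2])=[O:8]`, a methyl group and a doubly bonded oxygen sit on S6, and O8 joins S6 to the methylene carbon C2.

The step drawn here, read from left to right, is a [2,3] rearrangement of an allyl sulfinate to an allyl sulfone.

What stands next to the reacting atoms on the carbon side? C5 lies between C2 and C1 and bears an aromatic ring with a fluorine ortho to C5. C1 is the terminal methylene carbon, double-bonded to C5. S6 carries three substituents and is drawn with a defined configuration.

Which bonds change? C2-O8 breaks and C1-S6 forms. C1-C5 drops to a single bond, C5-C2 rises to a double bond, and O8-S6 rises to a double bond.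

What is new in the product `[CH2:2]=[C:5]([CH2:1][S:6](C)(=O)=[O:8])c1ccccc1F`? S6 now bears C1 and two doubly bonded oxygens, and C2 is now the terminal methylene carbon.

How large is the ring of reacting atoms at the saddle point? It has five atoms.

Gas phase, electronic energies, barriers from the reactant at its lowest located minimum; the geometries come from B3LYP-D3(BJ)/def2-SVP.

This step's barrier is 35.4 kcal/mol at B3LYP-D3(BJ)/def2-SVP and 28.2 kcal/mol at B3LYP-D3(BJ)/def2-TZVP: it moves by -7.2 kcal/mol.

That move has a median of -7.2 kcal/mol in its class (38 steps computed alike) and runs from -7.8 kcal/mol to -6.3 kcal/mol in eight of ten: this step lies inside that span.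

An estimate for a next step of the class computed alike: its barrier at B3LYP-D3(BJ)/def2-SVP and the class's median on top, 0.9 kcal/mol either way, for the barrier at B3LYP-D3(BJ)/def2-TZVP; eight of ten or more of the counted steps bear that out.

For this step the sum of 35.4 kcal/mol and the median is 28.2 kcal/mol; the barrier at B3LYP-D3(BJ)/def2-TZVP is 28.2 kcal/mol, 0.0 kcal/mol away, within the allowance; without the median the distance is 7.2 kcal/mol.

This step does not belong to the 38 steps counted.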